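Two bonds have to be made in `CO/[CH:9]=[CH:1]/[CH:3]=[CH:6]/C.c1coc([CH:8]=[O:5])n1>>CO[C@H:9]1[CH:1]=[CH:3][C@@H:6](C)[O:5][C@H:8]1c1ncco1`: C9-C8 and C6-O5. What else does the drawing demand of you? C8-O5 drops to a single bond, C9-C1 drops to a single bond, C3-C6 drops to a single bond, and C1-C3 rises to a double bond. Now follow the atoms round: C9, C1, C3, C6, O5 and C8 make up a six-membered ring in the product, with the methoxy group on C9, the methyl group on C6 and the oxazole ring on C8. The step drawn here, read from left to right, is a hetero-Diels-Alder reaction of a diene with a heterodienophile.

The calculation located the saddle point and the minima on both sides at B3LYP-D3(BJ)/def2-SVP, in gas phase. At the saddle point the reacting atoms form a ring of six atoms, and its shape is endo. Every other level you meet today is a single point on those structures.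

What is still open? How high is the barrier for this step, what is its reaction energy, and how far do those numbers differ from level to level? Unless the sentence names something else, read every energy as electronic energy at B3LYP-D3(BJ)/def2-SVP in the gas phase and every barrier as measured from the separated molecules. Start with the level of the optimisation, where the step has a barrier of 15.8 kcal/mol at B3LYP-D3(BJ)/def2-SVP in the gas phase, in electronic energy, above the separated molecules. For the two sides of the reaction, the calculation arrives at a -18.5 kcal/mol reaction energy at B3LYP-D3(BJ)/def2-SVP in the gas phase, in electronic energy, between the separate, relaxed molecules of the two sides.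

Now change one thing at a time. What do you get with the other functional, B3LYP/def2-SVP, on the same basis set? The step there has a barrier of 25.6 kcal/mol at B3LYP/def2-SVP//B3LYP-D3(BJ)/def2-SVP in the gas phase, in electronic energy, above the separated molecules. Its two sides stand apart by a -9.1 kcal/mol reaction energy at B3LYP/def2-SVP//B3LYP-D3(BJ)/def2-SVP in the gas phase, in electronic energy, between the separate, relaxed molecules of the two sides. Set that barrier beside your reference: with B3LYP-D3(BJ)/def2-SVP as the reference, B3LYP/def2-SVP//B3LYP-D3(BJ)/def2-SVP gives a barrier, counted from the separated molecules, that is 9.8 kcal/mol higher, in electronic energy in the gas phase.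

Next, go back to the functional of the optimisation and take the other basis set, B3LYP-D3(BJ)/def2-TZVP. What do you find for the step? Here it has a barrier of 20.3 kcal/mol at B3LYP-D3(BJ)/def2-TZVP//B3LYP-D3(BJ)/def2-SVP in the gas phase, in electronic energy, above the separated molecules. For its two sides you have a -11.0 kcal/mol reaction energy at B3LYP-D3(BJ)/def2-TZVP//B3LYP-D3(BJ)/def2-SVP in the gas phase, in electronic energy, between the separate, relaxed molecules of the two sides. One last question: what is the shift in the barrier? With B3LYP-D3(BJ)/def2-SVP as the reference, B3LYP-D3(BJ)/def2-TZVP//B3LYP-D3(BJ)/def2-SVP gives a barrier, counted from the separated molecules, that is 4.5 kcal/mol higher, in electronic energy in the gas phase. Outside that comparison, for steps of this kind the more reliable ωB97M-V/def2-TZVP puts the reaction energy about 8 kcal/mol lower than B3LYP-D3(BJ)/def2-TZVP does, which would make it about -19 kcal/mol for this step. ωB97M-V/def2-TZVP also gives this step a barrier of 21.2 kcal/mol.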